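`C[Si](C)(C)/[CH:2]=[CH:1]/[CH:5]=[CH2:3].N#C[C:6]#[CH:9]>>C[Si](C)(C)[C@H:2]1[CH:1]=[CH:5][CH2:3][C:6](C#N)=[CH:9]1`

`F/[CH:2]=[CH:1]/[CH:5]=[CH2:3].N#C[C:6]#[CH:9]>>N#C[C:6]1=[CH:9][C@H:2](F)[CH:1]=[CH:5][CH2:3]1`

As drawn, from left to right, either reaction is a Diels-Alder reaction with an alkyne as the dienophile.

One group differs: the trimethylsilyl member has a trimethylsilyl group on C2, and the fluoro member has a fluorine atom on that carbon. The rest of the two drawings is shared. Each diene is a chain of four carbons running C2, C1, C5, C3, with C3 as a methylene end. The dienophile in both is cyanoacetylene: C6 and C9 are its triply bonded carbons, C6 carries the cyano group, and C9 carries a hydrogen.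

In both reactions, two bonds form, C3-C6 and C2-C9, and none breaks. C5-C1 rises to a double bond, while C3-C5 and C1-C2 each drop to a single bond. The triple bond C6-C9 becomes a double bond. The changed group therefore sits directly on a reacting atom, C2, which gains a bond to C9.

Each product is a six-membered carbon ring with double bonds at C5-C1 and C6-C9. C3 is a methylene between C5 and C6, and the cyano group stays on C6. C2 is now a stereocentre between C1 and C9, bearing one hydrogen and the trimethylsilyl group in the trimethylsilyl member, or fluorine in the fluoro member.

The geometries come from B3LYP-D3(BJ)/def2-SVP for both levels; electronic energy and the gas phase apply to every barrier here; a gap is called only where it is larger than 1.0 kcal/mol; either member's barrier starts from the separated molecules.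

At B3LYP/def2-SVP the calculation gives 22.9 kcal/mol for the trimethylsilyl member and 20.2 kcal/mol for the fluoro member; the fluoro member's is the lower by 2.7 kcal/mol.

At B3LYP-D3(BJ)/def2-SVP, the trimethylsilyl member has a barrier of 13.6 kcal/mol and the fluoro member one of 13.3 kcal/mol; the gap, 0.3 kcal/mol, is too close to call.

Going from B3LYP/def2-SVP to B3LYP-D3(BJ)/def2-SVP, the barrier of the trimethylsilyl member moves by -9.3 kcal/mol, that of the fluoro member by -6.9 kcal/mol; the gap between the two, counted as the fluoro member's barrier less the trimethylsilyl member's, changes from -2.7 kcal/mol to -0.3 kcal/mol, by 2.4 kcal/mol.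

With 215 pairs of 239 reactions of this class counted, the same change of level moves a barrier by 8.9 kcal/mol in the median and a pair's gap by 0.4 kcal/mol, sizes without sign; eight of ten gaps move by 1.2 kcal/mol or less; 133 of the pairs have a gap that is called at B3LYP/def2-SVP: at B3LYP-D3(BJ)/def2-SVP the order is kept in 114 of these, turned round in none and too close to call in 19; the class's count takes in this pair too.

For a further pair of this class, carry the gap over from B3LYP/def2-SVP to B3LYP-D3(BJ)/def2-SVP unchanged and allow 1.2 kcal/mol, which covers eight cases of ten; against a gap's 0.4 kcal/mol, a barrier's own median move is 8.9 kcal/mol: twice as much or more; these numbers leave aside how near either level comes to the truth.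

Worked on this pair: a move of 2.4 kcal/mol, beyond the allowance of 1.2 kcal/mol; the pair's order, called at B3LYP/def2-SVP, comes too close to call at B3LYP-D3(BJ)/def2-SVP.

How often such an estimate holds was counted on some computed cases of the class; for further cases it may hold less often.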